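How high is the barrier that the dihydroxyphenyl ring meets as it turns against the pyrazole ring? The molecule in question is `[cH:5]1[c:2](-[c:7]2[c:3]([CH:4]=O)cn([n:1]2)-c2ccc(cc2)O)[c:9]([OH:6])ccc1O`. The moving part is the bond C7-C2, which joins the pyrazole ring to the dihydroxyphenyl ring. The pyrazole ring also bears a formyl group on C3 and, on the ring nitrogen bonded to N1, a hydroxyphenyl ring. No bond forms or breaks: this is a turn about the bond linking two aromatic rings, through the flat form. Of the four atoms beside the axis, C9 bears a hydroxy group, C5 bears a hydrogen, C3 bears an acyl carbon and N1 is bare. In the flat form C3 lines up with C5, and N1 with C9.

The forecaster took the contact on the side of C9 as the anchor of the starting form: the hydroxy group on C9 donated H6 to N1, closing a hydrogen-bonded ring that favoured coplanarity. On the other edge the formyl group on C3 pressed against C5 and H5, although the outward splay of substituents on the pyrazole ring eased that clash, and the forecaster allowed only a modest twist. Passing through the flat form with N1 facing C9 seemed cheap, as the hydrogen bond survived there. The real cost was placed elsewhere, near the perpendicular geometry, where the hydrogen bond and the conjugation between the rings were both lost. Beyond that lay the opposite flat form, with C9 forced against the formyl group on C3, a crowded crossing partly offset if the hydroxy group turned toward the carbonyl oxygen. The forecaster therefore set the barrier by the full turn and reckoned it substantial.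

The energies and structures were computed with a neural network potential, OrbMol v2. In the starting form the twist about C7-C2 is about 30°, at the top of the barrier 0°, in the final form about 30°. For the twist at the start the forecast came to 20°, about 10° too narrow. The potential was built to copy ωB97M-V/def2-TZVPD. The geometry of the crossing comes next, edge by edge. On the edge where C3 faces C5, the closest contact at the top of the barrier is H4···H5 at 1.83 Å. At the top of the barrier, where N1 meets C9, N1···H6 is down to 1.75 Å. The dihedral angle C3-C7-C2-C9 measures 179° at the top of the barrier. C7-C2 stays at 1.47 Å throughout, and the angle C7-C2-C9 is 121° at all three points. Barriers start from the starting form, as gas-phase electronic energy, except where stated. The passage takes a barrier of 1.9 kcal/mol in electronic energy. The barrier rests on a single starting conformer. The same crossing requires a barrier of 2.3 kcal/mol in free energy at 298 K, low modes after Grimme. The end lies at 0.3 kcal/mol in electronic energy against the start, which counts as level. In free energy at 298 K the end lies at 0.3 kcal/mol against the start. The guess of 12.0 kcal/mol for the barrier in electronic energy ended up 10.1 kcal/mol too high. Only this passage was computed, not the one that brings C3 past C9.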